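`C[C:1](C)([S@@+:6](c1cc(F)cc(F)c1)[CH2-:7])[CH3:8]>>Fc1cc(F)cc([S:6][CH3:7])c1.C[C:1](C)=[CH2:8]`

`C[C:1](C)([S@+:6]([CH2-:7])[c:3]1ccc([N+](=O)[O-])cc1)[CH3:8]>>O=[N+]([O-])c1cc[c:3]([S:6][CH3:7])cc1.C[C:1](C)=[CH2:8]`

As drawn, from left to right, either reaction is an alpha',beta elimination of a free sulfonium ylide over five centres, the ylide carbon taking the beta hydrogen, giving an alkene and a sulfide.

The single change between the two structures is the aryl group on S6. The 3,5-difluorophenyl member carries a phenyl ring with a fluorine atom at each meta position; the 4-nitrophenyl member carries a phenyl ring with a nitro group at the para position, both positions counted from the ring carbon bonded to S6. S6 is an atom that loses a bond in the reaction, and the ring stands directly on it. The fluorine atoms and the nitro group stand on ring carbons that take part in no drawn bond change.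

The rest of the drawing is common to both members. Each reactant is a sulfonium ylide: S6 bears a formal positive charge and holds three carbons, namely the ring carbon, the ylide carbon C7, a methylene with a formal negative charge, and C1, the quaternary carbon of a tert-butyl group. C1 holds two methyl groups and a third one, C8, which carries H8.

In the same step, H8-C7 forms, H8-C8 breaks and C1-S6 breaks. C8-C1 rises to a double bond. C7, now holding the former H8, is the methyl group of a neutral sulfide that keeps S6 bonded to the ring: 3,5-difluorophenyl methyl sulfide from the 3,5-difluorophenyl member, 4-nitrophenyl methyl sulfide from the 4-nitrophenyl member. The other product is the same alkene from both, with its double bond between C1 and C8 and two methyl groups on C1.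

No lower barrier is named where the two lie within 1.0 kcal/mol; both members' barriers are counted from the reactant at its lowest located minimum; the kind of energy and the level stay the same throughout: electronic energy, at B3LYP-D3(BJ)/def2-SVP; the energies in both media rest on the geometries optimised in the gas phase.

The 3,5-difluorophenyl member comes to a barrier of 9.7 kcal/mol in the gas phase, the 4-nitrophenyl member to one of 8.9 kcal/mol; the gap, 0.8 kcal/mol, is too close to call.

In a conductor-like polarizable continuum model of acetonitrile the barrier is 10.8 kcal/mol for the 3,5-difluorophenyl member and 9.7 kcal/mol for the 4-nitrophenyl member, a gap of 1.1 kcal/mol with the 4-nitrophenyl member as the lower.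

Between the gas phase and the conductor-like model of acetonitrile the two barriers move by +1.1 kcal/mol (the 3,5-difluorophenyl member) and +0.8 kcal/mol (the 4-nitrophenyl member); taken as the 4-nitrophenyl member's barrier less the 3,5-difluorophenyl member's, the gap is -0.8 kcal/mol in the gas phase and -1.1 kcal/mol in the conductor-like model of acetonitrile, a move of 0.3 kcal/mol.

Among 51 counted pairs that 49 reactions of the class form, the sizes of the moves have these medians: 1.2 kcal/mol for a barrier, 0.3 kcal/mol for a gap; for eight of ten gaps the move is 1.0 kcal/mol or less; 17 of the pairs have a gap that is called in the gas phase: in the conductor-like model of acetonitrile the order is kept in 14 of these, turned round in none and too close to call in 3; the class's count takes in this pair too.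

Turning to a further pair of the class, what the gap is in the gas phase serves as the estimate in the conductor-like model of acetonitrile, and eight of ten stay within 1.0 kcal/mol of that; a single barrier is another matter: its median move, 1.2 kcal/mol, is at least twice the gap's, 0.3 kcal/mol; these numbers leave aside how near the continuum model comes to the truth.

This pair's gap moves by 0.3 kcal/mol, within the allowance of 1.0 kcal/mol; too close to call in the gas phase, the pair's order is called in the conductor-like model of acetonitrile: the 4-nitrophenyl member has the lower barrier.

How often such an estimate holds was counted on some computed cases of the class; for further cases it may hold less often.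

Outside that comparison, on the same geometries, the more reliable ωB97M-V/def2-TZVP gives gas-phase barriers of 19.4 kcal/mol for the 3,5-difluorophenyl member and 20.0 kcal/mol for the 4-nitrophenyl member. In acetonitrile, by the same solvent shifts as above, they become 20.5 kcal/mol for the 3,5-difluorophenyl member and 20.8 kcal/mol for the 4-nitrophenyl member, so there the two barriers are too close to rank.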